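In `O=[N+]([O-])[c:1]1nc[cH:9][n:4][n:2]1.CC(C)(C)C[C:8]#[CH:5]>>CC(C)(C)C[c:8]1[c:1]([N+](=O)[O-])nc[cH:9][cH:5]1.[N:4]#[N:2]`, two new bonds have to form, C1-C8 and C9-C5, and two have to break, C1-N2 and N4-C9. The six-membered ring of `O=[N+]([O-])[c:1]1nc[cH:9][n:4][n:2]1` carries the nitro group on C1, and its two adjacent nitrogens are N2 and N4, the atoms that leave as `[N:4]#[N:2]`. The triple bond of `[CH:5]#[C:8]CC(C)(C)C` joins C8, which bears the alkyl chain with its tert-butyl end, to C5, which bears hydrogen. In `CC(C)(C)C[c:8]1[cH:5][cH:9]cn[c:1]1[N+](=O)[O-]` the ring is again six-membered, with C8 and C5 standing where N2 and N4 stood.

As drawn, from left to right, this step is a Diels-Alder reaction of a triazine or pyridazine with an alkyne in which dinitrogen leaves in the same kinetic step. From the saddle point the path followed at this level leads down to the aromatic ring and dinitrogen and passes the bicyclic adduct's geometry without stopping at a minimum.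

How high is the saddle point on the way to these products, and does that height remain one number once the kind of energy, the level of theory or the medium is changed?

The setting, unless another is named: electronic energy, ωB97M-V/def2-TZVP//B3LYP-D3(BJ)/def2-SVP, the gas phase, with a barrier measured from the separated molecules. The calculation arrives at a barrier that comes to 19.7 kcal/mol above the separated molecules, in electronic energy at ωB97M-V/def2-TZVP//B3LYP-D3(BJ)/def2-SVP in the gas phase.

This bare electronic figure is the starting point for the other kinds of energy. Zero-point energy enters next, and the saddle point then carries a barrier that comes to 20.4 kcal/mol above the separated molecules, in electronic energy with zero-point energy at ωB97M-V/def2-TZVP//B3LYP-D3(BJ)/def2-SVP in the gas phase. Enthalpy comes after that, with a barrier that comes to 20.0 kcal/mol above the separated molecules, in enthalpy at ωB97M-V/def2-TZVP//B3LYP-D3(BJ)/def2-SVP in the gas phase. The free-energy treatment opens with a barrier that comes to 33.9 kcal/mol above the separated molecules, in free energy (harmonic, 1 atm) at ωB97M-V/def2-TZVP//B3LYP-D3(BJ)/def2-SVP in the gas phase. In the treatment of low modes after Grimme, the entropy of each vibration lies between that of a harmonic oscillator and that of a free rotor, the softer the vibration the closer to the rotor, while zero-point energy and enthalpy stay harmonic. That treatment yields a barrier that comes to 34.6 kcal/mol above the separated molecules, in free energy (low modes after Grimme, 1 atm) at ωB97M-V/def2-TZVP//B3LYP-D3(BJ)/def2-SVP in the gas phase. A change of standard state gives a barrier that comes to 32.0 kcal/mol above the separated molecules, in free energy (harmonic, 1 M) at ωB97M-V/def2-TZVP//B3LYP-D3(BJ)/def2-SVP in the gas phase. Beside it stands a barrier that comes to 32.7 kcal/mol above the separated molecules, in free energy (low modes after Grimme, 1 M) at ωB97M-V/def2-TZVP//B3LYP-D3(BJ)/def2-SVP in the gas phase.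

What happens when the geometries stay as they are and only the level of the energy is exchanged? The barrier in electronic energy above the separated molecules in the gas phase, always with the saddle point and the minima on both sides as optimised at B3LYP-D3(BJ)/def2-SVP, comes to 14.2 kcal/mol at B3LYP-D3(BJ)/def2-SVP, 17.1 kcal/mol at M06-2X/6-311+G(d,p), 15.1 kcal/mol at M06-2X/6-31G(d), 18.1 kcal/mol at ωB97X-D/def2-SVP and 19.7 kcal/mol at ωB97M-V/def2-TZVP. Three comparisons with the geometry's own level remain. First, from B3LYP-D3(BJ)/def2-SVP to M06-2X/6-31G(d)//B3LYP-D3(BJ)/def2-SVP the barrier, counted from the separated molecules, moves by 0.9 kcal/mol: the two values count as about the same; both barriers are in electronic energy in the gas phase. Next, from B3LYP-D3(BJ)/def2-SVP to M06-2X/6-311+G(d,p)//B3LYP-D3(BJ)/def2-SVP the barrier, counted from the separated molecules, rises by 2.9 kcal/mol; both barriers are in electronic energy in the gas phase. Finally, from B3LYP-D3(BJ)/def2-SVP to ωB97X-D/def2-SVP//B3LYP-D3(BJ)/def2-SVP the barrier, counted from the separated molecules, rises by 3.9 kcal/mol; both barriers are in electronic energy in the gas phase.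

The medium is the last thing to vary, with two continuum models for each of two solvents. For the first solvent, going from the gas phase to a conductor-like polarizable continuum model of acetonitrile at B3LYP-D3(BJ)/def2-SVP, in electronic energy, moves the barrier, counted from the separated molecules, by 0.6 kcal/mol: the two values count as about the same. With its second model, going from the gas phase to the SMD (solvation model based on density) continuum model of acetonitrile at B3LYP-D3(BJ)/def2-SVP, in electronic energy, raises the barrier, counted from the separated molecules, by 2.6 kcal/mol. For the other solvent, going from the gas phase to a conductor-like polarizable continuum model of toluene at B3LYP-D3(BJ)/def2-SVP, in electronic energy, moves the barrier, counted from the separated molecules, by 0.4 kcal/mol: the two values count as about the same. With its second model, going from the gas phase to the SMD (solvation model based on density) continuum model of toluene at B3LYP-D3(BJ)/def2-SVP, in electronic energy, raises the barrier, counted from the separated molecules, by 3.1 kcal/mol.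

Where does the step lead? The step carries a -100.4 kcal/mol reaction energy between the minima at the two ends of the path, in electronic energy at B3LYP-D3(BJ)/def2-SVP in the gas phase. The same step shows a -102.4 kcal/mol reaction energy between the minima at the two ends of the path, in electronic energy at ωB97M-V/def2-TZVP//B3LYP-D3(BJ)/def2-SVP in the gas phase.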